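Notes on one change. The nitrone is the same in both reactions, `CC/[CH:4]=[N+:1](/C)[O-:8]`: C4 carries an ethyl group and a hydrogen, N1 carries a methyl group and O8. The two alkenes are `O=C(C(F)(F)F)[CH:2]=[CH2:9]` and `C[Se][CH:2]=[CH2:9]`. In each, C9 is a plain methylene end and C2 is the carbon that bears the group. Drawn in full with labels, the reactions are `CC/[CH:4]=[N+:1](/C)[O-:8].O=C(C(F)(F)F)[CH:2]=[CH2:9]>>CC[C@H:4]1[N:1](C)[O:8][C@H:2](C(=O)C(F)(F)F)[CH2:9]1` for the trifluoroacetyl member and `CC/[CH:4]=[N+:1](/C)[O-:8].C[Se][CH:2]=[CH2:9]>>CC[C@@H:4]1[N:1](C)[O:8][C@@H:2]([Se]C)[CH2:9]1` for the methylseleno member. Two bonds form in each, C4-C9 and O8-C2. The product is a five-membered ring. What varies is the group on C2, directly on an atom that gains a bond: in the trifluoroacetyl member a carbonyl carbon is bonded to C2, in the methylseleno member a selenium atom.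

The forecaster reasoned that the reactivity of this plain alkyl nitrone would hang on how well the alkene accepts electron density. The forecaster reasoned that the trifluoroacetyl group would pull strongly on the double bond and leave C9 very electrophilic. The forecaster expected no strong activation from the methylseleno group, and it judged that this alkene would react much as an unactivated one. The forecaster expected the trifluoroacetyl member to have the lower barrier, and it also guessed the size of the gap.

Unless something else is named, barriers are counted from the separated molecules and given in electronic energy, in the gas phase, at ωB97M-V/def2-TZVP//B3LYP-D3(BJ)/def2-SVP. Each member's transition state is the endo one; the exo paths are not compared here. On the ranking of the pair, the blind forecast that the trifluoroacetyl member would have the lower barrier holds: the barrier in electronic energy above the separated molecules at ωB97M-V/def2-TZVP//B3LYP-D3(BJ)/def2-SVP in the gas phase for the methylseleno member, 13.7 kcal/mol, is higher than that for the trifluoroacetyl member, 5.2 kcal/mol. The blind forecast of 6.0 kcal/mol for the gap by which the trifluoroacetyl member would lie below the other, both barriers taken in electronic energy above the separated molecules at ωB97M-V/def2-TZVP//B3LYP-D3(BJ)/def2-SVP in the gas phase, came out 2.5 kcal/mol too small. Read from one member to the other, the barrier in electronic energy above the separated molecules at ωB97M-V/def2-TZVP//B3LYP-D3(BJ)/def2-SVP in the gas phase of the methylseleno member lies 8.5 kcal/mol above that of the trifluoroacetyl member.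

For the transition states, by bond order is meant the Wiberg bond order in the IAO basis, by charge the IAO charge, at B3LYP-D3(BJ)/def2-SVP. The group stands on C2. The bond to ask about next is O8-C2, the one that closes on that atom. O8-C2 at the transition state of the methylseleno member, 2.20 Å, is shorter than that bond at the transition state of the trifluoroacetyl member, 2.40 Å. The other forming bond is C4-C9, out at the methylene end. C4-C9 at the transition state of the methylseleno member, 2.10 Å, is longer than that bond at the transition state of the trifluoroacetyl member, 2.00 Å. Within the trifluoroacetyl member alone, C4-C9 is further along than O8-C2 at the transition state of the trifluoroacetyl member. For the position on the path, the transition state is early in both members.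

Now the charges at the transition states, atom by atom. At C4, the carbon end of the dipole, the charge on C4 at the transition state of the trifluoroacetyl member, -0.03 e, and that at the transition state of the methylseleno member, -0.02 e, are about the same. On the two alkene carbons, the charge on C9 at the transition state of the trifluoroacetyl member, -0.25 e, is more positive than that at the transition state of the methylseleno member, -0.32 e, and the charge on C2 at the transition state of the trifluoroacetyl member, -0.18 e, is more positive than that at the transition state of the methylseleno member, -0.23 e. At the end of the step, the reaction energy in electronic energy between the separate, relaxed molecules of the two sides at ωB97M-V/def2-TZVP//B3LYP-D3(BJ)/def2-SVP in the gas phase for the trifluoroacetyl member, -30.9 kcal/mol, is higher than that for the methylseleno member, -33.2 kcal/mol. Back to the oxygen end of the dipole: the charge on O8 at the transition state of the methylseleno member, -0.46 e, is more negative than that at the transition state of the trifluoroacetyl member, -0.39 e.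

Does the charge on O8 go along with the barrier here?

In this pair the lower barrier in electronic energy above the separated molecules at ωB97M-V/def2-TZVP//B3LYP-D3(BJ)/def2-SVP in the gas phase goes with the less negative charge on O8 at the transition state.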